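`CC[C:3]#[N+:7][CH-:2][C:4](C)=[O:1]`

The one bond to be made is C3-O1, in `CC[C:3]#[N+:7][CH-:2][C:4](C)=[O:1]>>CC[c:3]1[n:7][cH:2][c:4](C)[o:1]1`. As drawn, from left to right, this step is a ring closure of a C-acyl nitrile ylide to an oxazole. The reactant is an open chain with a positive formal charge on N7 and a negative formal charge on C2. Its chain runs from C3 through N7 and C2 to the carbonyl carbon C4, whose oxygen is O1, and C3 and N7 are joined by a triple bond. The product is a neutral oxazole, a five-membered ring made up of O1, C3, N7, C2 and C4, and both formal charges of the reactant are gone from it. Every pair of atoms bonded in the reactant stays bonded in the product, and no bond is lost outright. C3-N7 is a triple bond on the reactant side and a double bond on the product side. C4-O1 drops to a single bond, and C2-C4 rises to a double bond. C3 carries an ethyl group, C4 carries a methyl group, and C2 carries one hydrogen. A reaction energy here is the product side's energy less the reactant side's, taken between the reactant and the product, each at its lowest located minimum; the geometries, the harmonic frequencies and the energies all come from one level, B3LYP-D3(BJ)/def2-SVP in the gas phase; the class is one in which one molecule becomes another. This step's reaction energy is -40.3 kcal/mol in electronic energy and -37.7 kcal/mol with zero-point energy: a correction of +2.6 kcal/mol. The correction is a change in zero-point energy, the energy that every vibration keeps even at absolute zero: no molecule is gained or lost here, so the correction reflects stiffer or softer vibrations, not more or fewer of them. Across all classes, over 17,607 computed steps in which one molecule becomes another (none larger than 26 non-hydrogen atoms), the corrections have their median at 0.0 kcal/mol; -0.9 kcal/mol to +1.9 kcal/mol holds four in five; for any such step of a class not counted here the rule by the count of molecules lets the electronic reaction energy stand as the estimate; margin 1.9 kcal/mol. In this one class 54 steps are counted: median correction +2.2 kcal/mol, four fifths of them between +1.8 kcal/mol and +2.5 kcal/mol; the step told here stands over that range. The reaction energy with zero-point energy of a further step of this class is estimated as its electronic reaction energy plus 2.2 kcal/mol, the margin being 0.4 kcal/mol (how far that range reaches from its median: at least four in five of the counted steps stay within that margin); neither margin says how accurate a reaction energy is at this level: each measures the spread of the correction. Worked on this step, the rule by the count of molecules keeps -40.3 kcal/mol; the calculation has -37.7 kcal/mol; the two lie 2.6 kcal/mol apart, outside the count's margin of 1.9 kcal/mol. With the class known, -40.3 kcal/mol plus 2.2 kcal/mol comes to -38.1 kcal/mol, which leaves 0.4 kcal/mol to the computed -37.7 kcal/mol, inside the class's margin of 0.4 kcal/mol; on this step the class's rule is the closer of the two; a step beyond the end of the class's range that lies nearer the median can still lie inside the class's margin, which is that range's longer side. This step's electronic reaction energy is better taken from ωB97M-V/def2-TZVP, which on the same geometries gives -48.1 kcal/mol.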